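Read from left to right, the step `N#C[C:5]1([C:3](=[O:4])[N-:6][Cl:9])CCC1>>N#C[C:5]1([N:6]=[C:3]=[O:4])CCC1.[Cl-:9]` starts from an anion built around C3. C3 is a carbonyl carbon: it carries O4 by a double bond, and N6 and C5 by single bonds. N6 bears the formal negative charge and the chlorine Cl9. C5 is a ring atom that also carries the cyano group. The ring in this anion has four carbon atoms. On the right, N6 stands on C5, C3 sits between N6 and O4, and Cl9 has left as a halide ion. The cyano group and the ring appear on both sides. Read off the two sides, C5-N6 forms, C5-C3 breaks and N6-Cl9 breaks, and C3-N6 rises to a double bond.

As drawn, from left to right, this step is a Hofmann rearrangement of an N-haloamide anion to an isocyanate and a halide ion.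

The drawing leaves open how high the saddle point between these two ends lies. Which kind of energy does a quoted barrier refer to? From which minimum is it counted?

Unless something else is named, barriers are counted from the reactant at its lowest located minimum and given in electronic energy, in a conductor-like polarizable continuum model of water, at ωB97M-V/def2-TZVP//B3LYP-D3(BJ)/ma-def2-SVP (with p functions on hydrogen); the geometries were optimised in that medium too. On that convention the step has a barrier of 27.8 kcal/mol in electronic energy above the reactant at its lowest located minimum at ωB97M-V/def2-TZVP//B3LYP-D3(BJ)/ma-def2-SVP (with p functions on hydrogen) in a conductor-like polarizable continuum model of water.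

Zero-point energy is the vibrational energy that a molecule keeps even in its lowest vibrational state. With that term in the count, the calculation has a barrier of 25.9 kcal/mol in electronic energy with zero-point energy above the reactant at its lowest located minimum at ωB97M-V/def2-TZVP//B3LYP-D3(BJ)/ma-def2-SVP (with p functions on hydrogen) in a conductor-like polarizable continuum model of water. Enthalpy comes next, with a barrier of 26.3 kcal/mol in enthalpy above the reactant at its lowest located minimum at ωB97M-V/def2-TZVP//B3LYP-D3(BJ)/ma-def2-SVP (with p functions on hydrogen) in a conductor-like polarizable continuum model of water. The step then shows a barrier of 24.9 kcal/mol in free energy (harmonic, 1 atm) above the reactant at its lowest located minimum at ωB97M-V/def2-TZVP//B3LYP-D3(BJ)/ma-def2-SVP (with p functions on hydrogen) in a conductor-like polarizable continuum model of water. Beside that barrier, at B3LYP-D3(BJ)/ma-def2-SVP (with p functions on hydrogen) in a conductor-like polarizable continuum model of water, free energy (harmonic, 1 atm) in place of electronic energy lowers the barrier, counted from the reactant at its lowest located minimum, by 2.9 kcal/mol. Treating the low modes after Grimme brings a barrier of 25.2 kcal/mol in free energy (low modes after Grimme, 1 atm) above the reactant at its lowest located minimum at ωB97M-V/def2-TZVP//B3LYP-D3(BJ)/ma-def2-SVP (with p functions on hydrogen) in a conductor-like polarizable continuum model of water.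

What does a change of standard state do? The harmonic treatment now gives a barrier of 24.9 kcal/mol in free energy (harmonic, 1 M) above the reactant at its lowest located minimum at ωB97M-V/def2-TZVP//B3LYP-D3(BJ)/ma-def2-SVP (with p functions on hydrogen) in a conductor-like polarizable continuum model of water. For the treatment of low modes, the corresponding entry is a barrier of 25.2 kcal/mol in free energy (low modes after Grimme, 1 M) above the reactant at its lowest located minimum at ωB97M-V/def2-TZVP//B3LYP-D3(BJ)/ma-def2-SVP (with p functions on hydrogen) in a conductor-like polarizable continuum model of water.

From where else can the count begin? Up to this point the zero has been the reactant at its lowest located minimum. The path has a minimum of its own at its reactant end, and counting from that point the saddle point stands at a barrier of 27.8 kcal/mol in electronic energy above the minimum at the reactant end of the path at ωB97M-V/def2-TZVP//B3LYP-D3(BJ)/ma-def2-SVP (with p functions on hydrogen) in a conductor-like polarizable continuum model of water.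

The path leads on to the isocyanate and the halide ion. The step has a reaction energy that comes to -32.3 kcal/mol in electronic energy between the minima at the two ends of the path at ωB97M-V/def2-TZVP//B3LYP-D3(BJ)/ma-def2-SVP (with p functions on hydrogen) in a conductor-like polarizable continuum model of water. It also has a reaction energy that comes to -39.8 kcal/mol in electronic energy between the minima at the two ends of the path at B3LYP-D3(BJ)/ma-def2-SVP (with p functions on hydrogen) in a conductor-like polarizable continuum model of water.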